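Student: When this azide meets this alkene, what does the transition state look like, and how high does it lie?

Tutor: Let us go slowly, and begin where the forecaster began. It could see the structures, the bonds that change, the level and the medium. It could not see a single number of the calculation. Here is the reaction that lay in front of it: `COC[N:9]=[N+:1]=[N-:6].NC(=O)[CH:4]=[CH2:3]>>COC[N:9]1[N:1]=[N:6][CH2:3][C@@H:4]1C(N)=O`.

As drawn, from left to right, this step is a 1,3-dipolar cycloaddition of an azide to an alkene.

Partner A is `COC[N:9]=[N+:1]=[N-:6]`, which bears N1, N6 and N9, and partner B is `[CH2:3]=[CH:4]C(N)=O`, which bears C3 and C4.

Read the drawing atom by atom. N9 carries the methoxymethyl group, N1 is the central nitrogen and N6 is the terminal one. C4 carries the amide group and C3 is the methylene end. Two bonds form, N9-C4 and N6-C3, and the product holds a five-membered ring made of N9, N1, N6, C3 and C4. As drawn, C4-C3 drops to a single bond, and N9-N1 drops to a single bond too.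

Now follow the forecaster's thinking. The forecaster reasoned that the azide would be a poor dipole. It reasoned that partner B would be activated only modestly. It expected a barrier to match those two points.

The forecaster then turned to the two new bonds. It reasoned that the amide would polarise the alkene and leave C3 as the electron-poor end. It argued that N6 and C3 would be the best-matched orbital ends, but it was mistaken about the best match for an electron-poor carbon, which is the azide's nucleophilic end, the substituted N9. It expected N6-C3 to be the shorter forming bond at the saddle point, and it expected N9-C4 to trail at a clearly greater distance.

The forecaster argued that two new bonds would be gained at the expense of one alkene pi bond and a weak azide pi bond. It expected a strongly exothermic step, and it expected an early transition state with both new bonds still long.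

Now to the calculation, beginning with the separate molecules. For the azide it places the HOMO of partner A at -7.3 eV at B3LYP-D3(BJ)/def2-SVP and the LUMO of partner A at -0.8 eV at B3LYP-D3(BJ)/def2-SVP. Partner B comes with the HOMO of partner B at -6.9 eV at B3LYP-D3(BJ)/def2-SVP and the LUMO of partner B at -1.2 eV at B3LYP-D3(BJ)/def2-SVP. The gap from the HOMO of partner A to the LUMO of partner B at B3LYP-D3(BJ)/def2-SVP, 6.2 eV, and the gap from the HOMO of partner B to the LUMO of partner A at B3LYP-D3(BJ)/def2-SVP, 6.1 eV, are about the same.

Next, bring the two molecules together. At the saddle point the reacting atoms form a ring of five atoms, and the carbonyl group on C4 is s-trans. This structure has a single imaginary frequency of 382i cm-1, and the path has a single stage. Look at what moves in that mode. N6-C3 makes up 63% of the stretching of the two forming bonds in the imaginary mode, and N9-C4 makes up 37% of the stretching of the two forming bonds in the imaginary mode.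

Take the distances one bond at a time. The optimised structure has N6-C3 at 2.08 Å at the transition state. The forecast of 2.12 Å for N6-C3 came out 0.04 Å too long, which counts as a hit. The other forming bond comes with N9-C4 at 2.12 Å. The forecast of 2.38 Å for N9-C4 came out 0.26 Å too long. Once the ring is closed, the path shows N6-C3 at 1.48 Å at the product end of the path and N9-C4 at 1.46 Å.

Distances are one measure, and the bonding itself is a second one. Charges are IAO charges and bond orders are Wiberg bond orders in the IAO basis, at B3LYP-D3(BJ)/def2-SVP. The saddle point carries a bond order of 0.41 for N6-C3 at the transition state and a bond order of 0.33 for N9-C4. Among the bonds of the two molecules, the same structure keeps a bond order of 1.45 for N9-N1, a bond order of 1.50 for C4-C3 and a bond order of 2.06 for N1-N6. Now put the forming bonds on a scale from start to finish. N6-C3 has made 41% of its change in bond order, and N9-C4 has made 34% of its change in bond order. The two forming bonds have made 37% of their change in bond order on average. The blind forecast that the transition state would be early holds: the saddle point is early.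

That leaves your question of height, and for it we need a convention. Energies are given in electronic energy at ωB97M-V/def2-TZVP//B3LYP-D3(BJ)/def2-SVP in the gas phase, unless something else is named, and a barrier is counted from the separated molecules. Over the whole step, the calculation arrives at a reaction energy in electronic energy between the separate, relaxed molecules of the two sides at ωB97M-V/def2-TZVP//B3LYP-D3(BJ)/def2-SVP in the gas phase that comes to -32.8 kcal/mol. The climb to the saddle point comes out as a barrier of 18.5 kcal/mol in electronic energy above the separated molecules at ωB97M-V/def2-TZVP//B3LYP-D3(BJ)/def2-SVP in the gas phase. The blind forecast of 20.0 kcal/mol for the barrier in electronic energy above the separated molecules at ωB97M-V/def2-TZVP//B3LYP-D3(BJ)/def2-SVP in the gas phase came out 1.5 kcal/mol too high, which counts as a hit.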